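Which bonds change in the step `C/[N:2]=[CH:8]/[CH-:6][N+:5]#[C:9]c1ccc(C#N)cc1>>C[n:2]1[cH:8][cH:6][n:5][c:9]1-c1ccc(C#N)cc1`, and what barrier does the calculation give for it? The step drawn here, read from left to right, is a ring closure of a C-imidoyl nitrile ylide to an imidazole. N2 carries a methyl group and is double-bonded to C8, which bears one hydrogen. C9 carries a phenyl ring with a cyano group in the para position and is triple-bonded to N5. Between these two ends stand C6, which bears one hydrogen and a formal negative charge, and N5, which bears a formal positive charge; C6 is singly bonded to both C8 and N5. The bond that must form joins the two ends of this chain: C9-N2 forms. With the imidazole drawn in alternating bonds, C6-C8 rises to a double bond, C8-N2 drops to a single bond, and the triple bond C9-N5 becomes a double bond. The product has a new five-membered ring and carries formal charges on none of its atoms; N2 now bears the methyl group and two ring carbons, and C9 bears the phenyl ring, N2 and N5. Both barriers are electronic energies in the gas phase, counted from the reactant at its lowest located minimum, on geometries from B3LYP-D3(BJ)/def2-SVP. At M06-2X/def2-TZVP this step's barrier is 2.0 kcal/mol, at ωB97M-V/def2-TZVP 0.7 kcal/mol: a move by -1.3 kcal/mol. Eight of ten of the 77 steps of its class computed alike show a move between -1.8 kcal/mol and +0.8 kcal/mol, with a median of -1.3 kcal/mol: this step lies inside that span. The allowance is larger than the size of the class's median move, -1.3 kcal/mol, and carries more weight; take the barrier at M06-2X/def2-TZVP of a next step computed alike and add the median of its class; the barrier at ωB97M-V/def2-TZVP should lie within 2.1 kcal/mol of that: eight of ten or more of the steps counted came within the allowance. Taken as it is, this step's barrier at M06-2X/def2-TZVP misses the one at ωB97M-V/def2-TZVP by 1.3 kcal/mol; the median puts the sum at 0.7 kcal/mol, a distance of 0.0 kcal/mol: within the allowance. This step belongs to the 77 steps counted.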